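Every bond survives this step, and start and end share one drawing: `FC(F)([F:9])[c:8]1[c:7](-[c:3]2[c:4](-[c:5]3cccc[cH:10]3)[n:11](CC(Nc3ncc(cc3)-c3ccccc3)=O)n[n:6]2)[cH:1]ccc1`. The origin of the coordinates and energies is OrbMol v2, a neural network potential. At the centre lies a triazole ring, with three neighbouring nitrogens and two carbons, C3 and C4. Through C7-C3 it carries a benzene ring, and through C4-C5 a phenyl ring. At N11 it carries a methylene leading to an amide whose nitrogen holds a pyridine ring, itself bearing a further phenyl ring. That long arm begins at N11, which is bonded to C4. What happens here is a biaryl-type turn through the plane. Around C7-C3, C8 bears a trifluoromethyl group, C1 bears a hydrogen, C4 bears an aryl ring and N6 is bare.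

The drawing leaves several matters open. Which edge of the benzene ring goes past which edge of the triazole? How near does the trifluoromethyl group come to N6 on the way? Does the phenyl ring on C4 hold still while its neighbour passes? How much energy does the passage take, and do the two ends differ? A second flat form, C8 beside C4, was left out.

The route followed here answers these in turn. The twist of one ring against the other moves from about 65° through 3° at the saddle point to about 70°. At the transition state C8 faces N6 and C1 faces C4. The torsion angle C8-C7-C3-C4 is 177° at the saddle point. Each edge of the benzene ring has its own contact in that geometry. At the saddle point, where C8 meets N6, F9···N6 is down to 2.71 Å. On the edge where C1 faces C4, the closest contact at the saddle point is H1···C5 at 2.34 Å. Two further values describe the frame around the link. The angle C7-C3-N6 is 124° before the turn, 123° in the transition state and 124° after the turn. C7-C3 stays at 1.48 Å throughout. The group joined through C4-C5 turns as well. The potential stands in for ωB97M-V with def2-TZVPD.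

The energies of the path come next. The zero is the first minimum, in gas-phase electronic energy, unless said otherwise. From the first point the molecule makes a climb of 5.6 kcal/mol in electronic energy to the saddle point, and the calculation gives 6.5 kcal/mol as the free energy of activation at 298 K (Grimme's treatment of low modes). The path started from a single starting conformer. The two ends can then be set side by side. End minus start comes to 0.4 kcal/mol in electronic energy, and the two count as level. In free energy at 298 K the end lies at 0.1 kcal/mol against the start.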